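Look at what sits on the reacting atoms in `c1ccc([CH:4]=[N+:1]=[N-:6])cc1.c1cc(C[C:8]#[CH:3])co1>>c1ccc([C@H:4]2[N:1]=[N:6][CH:3]=[C:8]2Cc2ccoc2)cc1`. You are given two molecules, so take them one at a time. In the diazo compound, C4 carries a phenyl ring and one hydrogen, and it is bonded to N1, with N6 at the end of the chain. As drawn, N1 bears a formal plus charge and N6 a formal minus charge. In the alkyne, C3 carries only a hydrogen, while C8 carries a methylene group, and that methylene group leads on to a furan ring.

Now read the product with the same labels. You find a five-membered ring made of C4, N1, N6, C3 and C8, and it has no formal charges. Keep those five atoms in view. Two bonds form: C4-C8 and N6-C3. C4-N1 drops to a single bond. C8-C3, a triple bond in the alkyne, is drawn as a double bond in the ring, and N1 and N6 are joined by a double bond there. C4 keeps its phenyl ring and its hydrogen, C3 keeps its hydrogen, and C8 keeps the methylene group with the furan ring. The phenyl ring and the furan ring are drawn alike on both sides.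

As drawn, from left to right, this step is a 1,3-dipolar cycloaddition of a diazo compound to an alkyne.

What you want from the calculation now is a walk along the path, from the reactant end to the product end. Two conventions come along with it. Unless something else is named, an energy here is an electronic energy at B3LYP-D3(BJ)/def2-SVP in the gas phase and a barrier is counted from the complex of the two partners. Charges are IAO charges and bond orders are Wiberg bond orders in the IAO basis.

Put your eye on C4-C8 and N6-C3. At 3% of the stretch of the path in which the bonds change, the electronic energy at B3LYP-D3(BJ)/def2-SVP in the gas phase is 12.3 kcal/mol above the complex of the two partners, with C4-C8 at 2.62 Å (bond order 0.06), N6-C3 at 2.54 Å (0.06).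

Where does the transition state lie? The transition state lies at 33% of the stretch of the path in which the bonds change. How high is it? The climb comes out as a barrier that comes to 20.9 kcal/mol in electronic energy above the complex of the two partners at B3LYP-D3(BJ)/def2-SVP in the gas phase. Beside it stands a barrier that comes to 23.5 kcal/mol in electronic energy above the complex of the two partners at ωB97M-V/def2-TZVP//B3LYP-D3(BJ)/def2-SVP in the gas phase. How far have the two forming bonds come at that point? At the transition state the two forming bonds stand, on average, at 28% of their change in bond order; under 40% counts as early and over 60% as late, so it is early; the per cent of the stretch measures something else, the place on the way. Along the path the bonds change in one stage.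

Now look again at C4-C8 and N6-C3. At 77% of the stretch of the path in which the bonds change, the electronic energy at B3LYP-D3(BJ)/def2-SVP in the gas phase is 11.4 kcal/mol below the complex of the two partners, with C4-C8 at 1.73 Å (bond order 0.85), N6-C3 at 1.81 Å (0.82). The point at 77% of that stretch is not the path's end: its energy stands 30.2 kcal/mol above the minimum at the product end of the path. The step as a whole comes with a reaction energy of -41.6 kcal/mol in electronic energy between the minima at the two ends of the path at B3LYP-D3(BJ)/def2-SVP in the gas phase.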